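A: Take the reaction as drawn, `COC(=O)[C:9]1=[C:3](C)[O:4][C:8](=[O:2])[C:6]1=[O:10]>>COC(=O)[C:9]([C:3](C)=[O:4])=[C:6]=[O:10].[C-:8]#[O+:2]`. Two bonds have to break, O4-C8 and C8-C6, and no bond forms between atoms that were apart.

B: What does the reactant look like around those two bonds?

A: The reactant `COC(=O)[C:9]1=[C:3](C)[O:4][C:8](=[O:2])[C:6]1=[O:10]` holds a five-membered ring of C9, C3, O4, C8 and C6. C3 bears the methyl group and is double-bonded to C9, and C9 bears the methyl ester group. C8 is bonded to O4 and to C6 and carries O2 as a carbonyl oxygen. C6 is the neighbouring carbonyl carbon and carries O10.

B: So both ring bonds at C8 break, and C8 leaves with O2?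

A: Yes. C8 and O2 depart as carbon monoxide, `[C-:8]#[O+:2]`. C8-O2 rises to a triple bond.

B: What is left on the other side?

A: The ring is open, and what remains is `COC(=O)[C:9](=[C:6]=[O:10])[C:3](C)=[O:4]`. O4 had two single bonds, one to C3 and one to C8. With O4-C8 broken, O4-C3 rises to a double bond, and O4 ends as the oxygen of an acetyl group, with C3 still bearing the methyl group.

B: And C3 then cannot keep its double bond to C9?

A: Right. C9-C3 drops to a single bond, and C6-C9 rises to a double bond. With C8-C6 broken, C6 is bonded to C9 and O10 alone, and it is the carbon of a ketene unit.

B: Which groups does C9 carry in the product?

A: C9 keeps the methyl ester group and is bonded to C3 and to C6. O4 and O10 are both terminal oxygens now, O4 on C3 and O10 on C6.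

B: Is all of that a single event?

A: The drawn change is one reaction step, with one saddle point between the reactant and the two products.

B: How high is that saddle point?

A: No structure was relaxed in a solvent: each number there rests on single points at the gas-phase geometries and is set against the gas phase; energies are electronic, at B3LYP-D3(BJ)/def2-SVP, the barrier counted from the minimum at the reactant end of the path; 0.5 kcal/mol or less counts as about the same. The calculation finds a barrier of 28.0 kcal/mol in the gas phase for this loss of carbon monoxide.

B: For acetonitrile, the conductor-like model raises the barrier by 4.0 kcal/mol; SMD raises it by 5.1 kcal/mol.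

A: For toluene, the conductor-like model raises the barrier by 2.1 kcal/mol; SMD raises it by 3.0 kcal/mol.

B: Of the two solvents in the conductor-like model, acetonitrile gives the higher barrier, by 1.9 kcal/mol.

A: By charge is meant the IAO charge.

B: The labelled atoms are C9, C3, O4, C8 and C6 of the ring plus the carbonyl oxygens O2 and O10; O4-C8 and C8-C6 break, and O4-C3, C8-O2, C6-C9 and C9-C3 change in bond order, while C6-O10, drawn double on both sides, changes only in its computed order.

A: The labelled atoms bear about as much charge, whatever its sign, at the transition state as at the reactant end of the path. In every 100 steps computed alike whose labelled atoms bear about as much charge, signs aside, at the transition state, acetonitrile in the conductor-like model lowers the barrier in 51, raises it in 16 and leaves it about the same in 33: this step belongs to the 16 with the higher barrier; in SMD acetonitrile raises this step's barrier.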